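`CC(=O)O/[CH:1]=[CH:2]/[C:5](C)=[CH2:8].O=[N+]([O-])[C:4]#[C:6]C(F)(F)F`

Six atoms form the ring in which the bonds change at the transition state: C1, C2, C5 and C8 of `CC(=O)O/[CH:1]=[CH:2]/[C:5](C)=[CH2:8]`, with C4 and C6 of `O=[N+]([O-])[C:4]#[C:6]C(F)(F)F`.

I start with the chain. C1 carries the acetate oxygen. C5 carries the methyl group. C8 is the methylene end. Now the partner. C4 carries the nitro group, C6 carries the trifluoromethyl group, and a triple bond joins them. Each end of the chain takes one of these two carbons. That allows two ways of joining them, and I write down both.

Path 2 is `CC(=O)O/[CH:1]=[CH:2]/[C:5](C)=[CH2:8].O=[N+]([O-])[C:4]#[C:6]C(F)(F)F>>CC(=O)O[C@@H:1]1[CH:2]=[C:5](C)[CH2:8][C:6](C(F)(F)F)=[C:4]1[N+](=O)[O-]`. C8-C6 forms and C1-C4 forms. The product is `CC(=O)O[C@@H]1C=C(C)CC(C(F)(F)F)=C1[N+](=O)[O-]`, with the nitro group on the ring carbon next to the acetate carbon.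

Path 1 is `CC(=O)O/[CH:1]=[CH:2]/[C:5](C)=[CH2:8].O=[N+]([O-])[C:4]#[C:6]C(F)(F)F>>CC(=O)O[C@H:1]1[CH:2]=[C:5](C)[CH2:8][C:4]([N+](=O)[O-])=[C:6]1C(F)(F)F`. C8-C4 forms and C1-C6 forms. The product is `CC(=O)O[C@H]1C=C(C)CC([N+](=O)[O-])=C1C(F)(F)F`, with the trifluoromethyl group on the ring carbon next to the acetate carbon.

Two bonds form on each path, and none breaks. Same atoms, different partners: C8 meets C6 on path 2 and C4 on path 1, and C1 meets C4 on path 2 and C6 on path 1. The remaining changes are shared. C5-C2 rises to a double bond. C8-C5 drops to a single bond. C2-C1 drops to a single bond. C6-C4 drops to a double bond.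

The fork is one of orientation. What stays open? How high is the barrier on each path? How far has each new bond come at each transition state? Where do the two transition states differ in charge?

I need a yardstick for bonds and charges. By bond order is meant the Wiberg bond order in the IAO basis, by charge the IAO charge, at B3LYP-D3(BJ)/def2-SVP.

I take path 2 now. C8-C6 stands at 28% of its change in bond order at the transition state of path 2. And C1-C4 stands at 7% of its change in bond order. Which of the two has come further there? At the transition state of path 2, C8-C6 is further along than C1-C4.

Now path 1, read the same way. C8-C4 stands at 25% of its change in bond order at the transition state of path 1. And C1-C6 stands at 15% of its change in bond order. Where do these saddle points lie along their paths? The transition state is early in both paths.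

Now the energies. The setting, unless another is named: electronic energy, ωB97M-V/def2-TZVP//B3LYP-D3(BJ)/def2-SVP, the gas phase, with a barrier measured from the separated molecules. I set the two paths side by side. Going from path 2 to path 1 raises the barrier in electronic energy above the separated molecules at ωB97M-V/def2-TZVP//B3LYP-D3(BJ)/def2-SVP in the gas phase by 1.7 kcal/mol, from 5.0 kcal/mol to 6.7 kcal/mol. Path 2 is favoured over path 1, of the paths computed.

Now the products. The reaction energy in electronic energy between the separate, relaxed molecules of the two sides at ωB97M-V/def2-TZVP//B3LYP-D3(BJ)/def2-SVP in the gas phase on path 2, -85.5 kcal/mol, and that on path 1, -85.4 kcal/mol, are about the same.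

I go back to the transition states and read the charges. I begin with the two carbons of the former triple bond. Path 2 shows a charge of -0.07 e on C6 at the transition state of path 2 and a charge of 0.01 e on C4. Path 1 shows a charge of -0.13 e on C6 at the transition state of path 1 and a charge of 0.03 e on C4. Now the two ends of the chain. There, the two paths are about the same in the charge on C8 and the charge on C1, all at the transition state.

I set the two paths side by side one last time. The barrier in electronic energy above the separated molecules at B3LYP-D3(BJ)/def2-SVP in the gas phase on path 2, -3.3 kcal/mol, is lower than that on path 1, 0.4 kcal/mol.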